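`C#[C:4][CH:8](C)[NH:9][C:6](C)=O`

C6-C4, C4-C8, C6-N9 and C8-N9 are the four bonds at stake in `C#[C:4][CH:8](C)[NH:9][C:6](C)=O>>[H]/[N:9]=[CH:8]\C.C#[C:4][C:6](C)=O`. This step is classed by the bonds that change in it: a carbon-carbon bond forms, a carbon-carbon bond breaks, a carbon-nitrogen bond breaks and a carbon-nitrogen single bond becomes a double bond; the other members are steps that start from one molecule, taken from two public data sets and computed anew, that share this pattern. The class takes in which changing bonds share an atom and leaves out all else in a structure; in size the members go up to 10 non-hydrogen atoms. The molecule that starts the step is a secondary amide. Its nitrogen N9 carries a hydrogen and links the carbonyl carbon C6 to C8. C6 bears a methyl group and the carbonyl oxygen. C8 is a saturated carbon that bears a hydrogen, a methyl group and an ethynyl group, attached through the inner alkyne carbon C4; the outer alkyne carbon carries the terminal hydrogen. In the step, C6-C4 forms while C4-C8 and C6-N9 break, and C8-N9 rises to a double bond. At the saddle point the reacting atoms C4, C6, C8 and N9 form a ring of four atoms. Two molecules leave the step. One is an imine, in which C8 now bears a hydrogen, a methyl group and the double bond to N9, and N9 bears a hydrogen. The other is an alkynyl ketone, in which the carbonyl carbon C6 now bears the ethynyl group through C4. On geometries from B3LYP-D3(BJ)/def2-SVP throughout: electronic energies in the gas phase, with barriers from the minimum at the reactant end of the path. From M06-2X/def2-TZVP to ωB97M-V/def2-TZVP this step's barrier goes from 84.2 kcal/mol to 82.5 kcal/mol: by -1.7 kcal/mol. Among the 162 steps of its class computed alike the median move is -0.3 kcal/mol; between -1.4 kcal/mol and +1.0 kcal/mol lie eight of ten: this step lies under the lower end of that span. The class's median move is small, -0.3 kcal/mol, so it is the allowance that counts; what carries over to a next step computed alike is the barrier at M06-2X/def2-TZVP plus the class's median, with an allowance of 1.3 kcal/mol, as an estimate of the barrier at ωB97M-V/def2-TZVP: eight of ten or more of the counted steps lay inside. With nothing added this step's barriers at M06-2X/def2-TZVP and at ωB97M-V/def2-TZVP lie 1.7 kcal/mol apart; adding the median gives 83.9 kcal/mol and leaves 1.4 kcal/mol: outside the allowance. The 162 steps counted include this step.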